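Start with the bonds to make and break, named by the atom labels in this drawing: `C[N-:2][N+:6]#[C:1]C(F)(F)F.c1coc([CH:7]=[O:8])n1>>C[N:2]1[N:6]=[C:1](C(F)(F)F)[O:8][C@@H:7]1c1ncco1`. As drawn, from left to right, this step is a 1,3-dipolar cycloaddition of a nitrile imine to a carbonyl group.

The left side holds two separate molecules. The nitrile imine is a short open chain. N2 carries a methyl group and the formal negative charge, N6 is joined to N2 and carries the formal positive charge, and a triple bond ties N6 to C1, which bears a trifluoromethyl group. The carbonyl partner is an aldehyde: C7 is double-bonded to O8, and it bears one hydrogen and an oxazole ring, attached at the ring carbon that stands between the ring oxygen and the ring nitrogen.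

The right side holds one neutral molecule. C1-O8 forms, joining the carbon end of the nitrile imine to the aldehyde oxygen. N2-C7 forms, joining the nitrogen end to the aldehyde carbon. No atom leaves: every atom of the two molecules is drawn in the product. C1-N6 drops to a double bond. O8-C7 drops to a single bond. The formal charges on N2 and N6 are gone from the drawing. The new ring has five members, running N2, N6, C1, O8, C7 and back to N2. C7 now holds four different groups, and the product is drawn with one definite configuration at that carbon.

Geometries, harmonic frequencies and energies are all computed at B3LYP-D3(BJ)/def2-SVP in the gas phase; the class is one in which two molecules become one; both reaction energies are differences between the separate, relaxed molecules of the two sides, product side less reactant side; each species counts as an ideal gas at 1 atm, 298.15 K. This step's reaction energy is -51.0 kcal/mol in electronic energy and -32.0 kcal/mol in free energy: a correction of +19.0 kcal/mol. The entropy term alone comes to +15.9 kcal/mol: the product is one molecule where two moved and turned freely, and that motion is now vibration; beside the entropy term stands +3.1 kcal/mol of zero-point energy and thermal enthalpy. Whatever the class, over 22,021 computed steps in which two molecules become one, the largest with 28 non-hydrogen atoms, the corrections centre on a median of +18.1 kcal/mol, with four in five between +16.1 kcal/mol and +19.7 kcal/mol; without a class to go by, the estimate is the electronic reaction energy plus 18.1 kcal/mol, give or take 2.0 kcal/mol. That margin comes from the classes counted, most of them cycloadditions, and does not hold for every class: many steps that join two molecules add only about 15 kcal/mol. Among 67 counted steps of this class the median correction is +19.0 kcal/mol; +17.7 kcal/mol to +20.1 kcal/mol holds four in five; this step lies inside that range. Knowing the class sharpens the estimate: add 19.0 kcal/mol to the electronic reaction energy of a further step to reach the one in free energy, margin 1.3 kcal/mol (how far that range reaches from its median); neither margin says how accurate a reaction energy is at this level: each measures the spread of the correction. This step by the coarser rule: -32.9 kcal/mol, against -32.0 kcal/mol from the calculation, a gap of 0.9 kcal/mol, inside that rule's margin of 2.0 kcal/mol. The class's rule on this step: -51.0 kcal/mol plus 19.0 kcal/mol gives -32.0 kcal/mol, which is the computed value to the tenth; here the class's rule comes nearer.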